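Let us put the step on the board: `Cl[C:8]#[N+:6][O-:1].CN(C)C(=O)[C:5]#[N:3]>>CN(C)C(=O)[c:5]1[o:1][n:6][c:8](Cl)[n:3]1`. A chlorine atom sits on C8, and C8 is triple-bonded to N6, which carries the formal positive charge. O1, next to N6, carries the formal negative charge. On the other molecule, the dimethylamide group sits on C5 through its carbonyl carbon, and C5 is triple-bonded to N3. Partner A is `[O-:1][N+:6]#[C:8]Cl`, which bears O1, N6 and C8, and partner B is `CN(C)C(=O)[C:5]#[N:3]`, which bears N3 and C5. As drawn, from left to right, this step is a 1,3-dipolar cycloaddition of a nitrile oxide to a nitrile.

Two bonds form, C8-N3 and O1-C5, and they close a five-membered ring of O1, N6, C8, N3 and C5. That leaves us with several open questions. Do these bonds change in one stage, or does the path pass through an intermediate? Which of them changes first? How far has each come at the saddle point?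

We take the stages first: along the path the bonds change in one stage. The saddle point carries a single imaginary frequency of 383i cm-1. How far apart are the reacting atoms there? The optimised structure has C8-N3 at 2.02 Å and O1-C5 at 2.30 Å at the transition state. Set beside these, we have a C8-N3 distance of 1.37 Å at the product end of the path and an O1-C5 distance of 1.34 Å.

Now we turn from distances to bond orders. The charges are IAO charges and the bond orders are of Wiberg's kind, in the IAO basis, at B3LYP-D3(BJ)/def2-SVP. At the saddle point we read C8-N3 with a bond order of 0.31 at the transition state and O1-C5 with a bond order of 0.19. The two forming bonds have made 21% of their change in bond order on average, and the transition state is early. As for the sequence, along the path C8-N3 changes before O1-C5. The bonds already present in partner A and partner B also deserve a look, and here we find C8-N6 with a bond order of 2.05 at the transition state and N3-C5 with a bond order of 2.61.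

Next come the energies. What follows is electronic energy at ωB97M-V/def2-TZVP on geometries from B3LYP-D3(BJ)/def2-SVP in the gas phase wherever nothing else is named, with each barrier counted from the separated molecules. How high is the climb? The calculation finds a barrier in electronic energy above the separated molecules at ωB97M-V/def2-TZVP//B3LYP-D3(BJ)/def2-SVP in the gas phase that comes to 8.9 kcal/mol.

What does it cost to bend each partner into its saddle-point shape? The electronic distortion energy of partner A at B3LYP-D3(BJ)/def2-SVP in the gas phase, 17.2 kcal/mol, is larger than that of partner B, 1.8 kcal/mol. How does that cost stand against the attraction between the partners? The 17.2 kcal/mol of electronic energy to distort partner A, the 1.8 kcal/mol of electronic energy to distort partner B and the electronic interaction energy of -13.9 kcal/mol between them add up to the barrier of 5.1 kcal/mol in electronic energy above the separated molecules at B3LYP-D3(BJ)/def2-SVP in the gas phase.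

Which pairing of frontier orbitals lies closer in energy? The gap from the HOMO of partner A to the LUMO of partner B at B3LYP-D3(BJ)/def2-SVP, 5.7 eV, is smaller than the gap from the HOMO of partner B to the LUMO of partner A at B3LYP-D3(BJ)/def2-SVP, 6.9 eV.

Finally, where does the step end? At the close of the path we have a -66.7 kcal/mol reaction energy in electronic energy between the separate, relaxed molecules of the two sides at ωB97M-V/def2-TZVP//B3LYP-D3(BJ)/def2-SVP in the gas phase.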